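The bonds to make and break in `CO[C@@H]1[C@@H](C)[C@H:3]2[C:7](=O)[O:8][C@@H:4]1[CH:2]=[CH:5]2>>O=[C:7]=[O:8].CO[C@@H]1[C@@H](C)[CH:3]=[CH:5][CH:2]=[CH:4]1` are these: C3-C7 and C4-O8 break, C3-C5, C2-C4 and O8-C7 each rise to a double bond, and C5-C2 drops to a single bond.

The step drawn here, read from left to right, is a retro-Diels-Alder loss of carbon dioxide from the bicyclic adduct of a 2-pyrone and an alkene.

The reactant `CO[C@@H]1[C@@H](C)[C@@H:3]2[CH:5]=[CH:2][C@H:4]1[O:8][C:7]2=O` has three two-atom bridges between the bridgehead carbons C3 and C4, each of which carries one hydrogen. One bridge is the lactone: the carbonyl carbon C7 is tied to C3, and the ring oxygen O8 is tied to C4. The second bridge is the alkene, with C5 on C3 and C2 on C4, each bearing one hydrogen. The third bridge is two saturated carbons: the one on C3 carries a methyl group, and the one on C4 carries a methoxy group.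

The carbon-dioxide molecule `O=[C:7]=[O:8]` departs, with C7 now bearing two double bonds to oxygen, one of them to O8. Left behind is the six-membered carbocycle `CO[C@H]1[CH:4]=[CH:2][CH:5]=[CH:3][C@@H]1C`, a conjugated diene with C3 and C4 as its two ends, each now bearing one hydrogen and one double bond.

The geometries come from B3LYP-D3(BJ)/def2-SVP; the barriers, electronic energies in the gas phase, count from the reactant at its lowest located minimum.

From B3LYP-D3(BJ)/def2-SVP to ωB97M-V/def2-TZVP this step's barrier goes from 31.9 kcal/mol to 38.9 kcal/mol: by +7.0 kcal/mol.

That move has a median of +6.9 kcal/mol in its class (244 steps computed alike) and runs from +6.3 kcal/mol to +7.3 kcal/mol in eight of ten: this step lies inside that span.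

For a next step computed alike expect the barrier at ωB97M-V/def2-TZVP within 0.6 kcal/mol of its barrier at B3LYP-D3(BJ)/def2-SVP plus the class's median: it held in eight of ten or more of these steps.

This step's own barriers, 31.9 kcal/mol at B3LYP-D3(BJ)/def2-SVP and 38.9 kcal/mol at ωB97M-V/def2-TZVP, differ by 7.0 kcal/mol; once the median is added the distance is 0.1 kcal/mol (the sum: 38.8 kcal/mol): within the allowance.

None of the 244 steps counted is this step.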